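Study note, to reread later, on this step: `n1c2cc(F)c(cc2nc(O)c1[C@]([O-:3])(OCC(F)(F)F)[NH+:7]1CCCC1)[N+](=O)[O-].[nH:8]1[c:2](=[O:6])cccc1>>c12nc(c(nc1cc(c(c2)[N+]([O-])=O)F)[C@](OCC(F)(F)F)([N:7]1CCCC1)[OH:3])O.c1ccc[c:2]([OH:6])[n:8]1`.

The forecaster's first thought was that the pyridone should act as a shuttle with two ends. The change drawn is a proton relay through 2-pyridone which converts a zwitterionic tetrahedral adduct into the neutral form.

Reading the drawing first. The central carbon of the adduct carries O3, N7, a trifluoroethoxy group and the fused ring system. In the reactant O3 bears a formal negative charge, and N7 bears a formal positive charge and H7. The saturated ring around N7 has five members. In the pyridone H8 sits on N8, and O6 is double-bonded to C2. In the products the former H8 sits on O3 and the former H7 sits on O6. O3-H8 and H7-O6 form, while N7-H7 and N8-H8 break.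

The forecaster reasoned that the driving force should be large because the charge separation would disappear. It pictured the barrier as the price of compressing the two contacts to the pyridone and of shifting that ring into a good position. The forecaster judged that the trifluoroethoxy group and the electron-poor ring should weaken the alkoxide somewhat, but it thought the oxygen would remain a strong base. The forecaster thought the ammonium proton should be quite acidic. It expected O3 to be the stronger base of the two ends. The forecaster reasoned that H8 should be largely delivered to O3 at the saddle. It argued that O6 would become strongly basic only once N8 had lost H8. The forecaster concluded that N7-H7 should be only moderately stretched at that point.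

Both geometries and energies were obtained with OrbMol v2, which is a neural network potential. Barriers start from the minimum at the start of the path, in gas-phase electronic energy, unless noted; at the reactant end the molecules lie together as one complex.

Energies now. Between the two sides the computation yields a 1.8 kcal/mol reaction energy between the path's two minima, the products staying together as one complex. The guess of a large driving force did not hold at this level: between these minima the step is slightly uphill. For the saddle point it has a barrier of 7.4 kcal/mol. The blind forecast of 3.0 kcal/mol for the barrier lies 4.4 kcal/mol under the calculated value. The barrier is that of one initial conformer.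

Next, the geometry of the two sides. The reactant has N7-H7 at 1.05 Å at the start of the path and N8-H8 at 1.04 Å at the start of the path. The products have an O3-H8 length of 1.00 Å at the product end and H7-O6 at 1.00 Å at the product end of the path.

Wiberg bond orders are those of GFN2-xTB. At the saddle point the forming bonds show a bond order of 0.41 for O3-H8 in the transition state and a bond order of 0.44 for H7-O6. The breaking bonds there show a bond order of 0.43 for N7-H7 and a bond order of 0.46 for N8-H8. The carbon-oxygen bond of the pyridone ring has a bond order of 1.29 for O6-C2.

Distances on the oxygen side: the optimised saddle point shows H7-O6 at 1.21 Å at the saddle point and O3-H8 at 1.22 Å at the saddle. The forecast of 1.12 Å for O3-H8 is 0.10 Å shorter than the calculated value.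

On the nitrogen side the same structure has N8-H8 at 1.26 Å at the transition state and N7-H7 at 1.28 Å in the transition state. The guess of 1.20 Å for N7-H7 is 0.08 Å shorter than the calculated value. The potential approximates ωB97M-V with def2-TZVPD. The energy of the saddle point was lowered by three tenths of a kcal/mol, a shift fitted to DFT on similar steps.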